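`[CH:3]#[N+:6][NH-:1].C[C:9](C)=[CH:7]C#N>>C[C:9]1(C)[NH:1][N:6]=[CH:3][C@H:7]1C#N`

`[CH:3]#[N+:6][NH-:1].C[C:9](C)=[CH:7]C=O>>C[C:9]1(C)[NH:1][N:6]=[CH:3][C@@H:7]1C=O`

The two reactions drawn here belong to one class: read from left to right, each is a 1,3-dipolar cycloaddition of a nitrile imine to an alkene.

Both members share the same nitrile imine: C3 carries one hydrogen and is triply bonded to N6, which bears the formal positive charge and is bonded to N1, which bears one hydrogen and the formal negative charge. Both alkenes also share one frame: C9, with two methyl groups, is double-bonded to C7, which carries one hydrogen. In each reaction two bonds form, C3-C7 and N1-C9, and none breaks as drawn. C7-C9 drops to a single bond, and C3-N6 is drawn as a double bond in the product. The one group that differs stands directly on C7, an atom of the new bond C3-C7: a cyano group in the cyano member, a formyl group in the formyl member. Each product is a five-membered ring of N1, N6, C3, C7 and C9, with the two methyl groups on C9, a hydrogen on N1, and the varied group on C7.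

Every barrier below is an electronic energy in the gas phase; for either member a barrier is the height above the separated molecules; the geometries come from B3LYP-D3(BJ)/def2-SVP for both levels; at 1.0 kcal/mol or less a gap counts as too close to call. The barriers at B3LYP-D3(BJ)/def2-SVP are 5.4 kcal/mol for the cyano member and 3.2 kcal/mol for the formyl member: the two lie 2.2 kcal/mol apart, and the formyl member has the lower barrier. At ωB97M-V/def2-TZVP the calculation gives 8.3 kcal/mol for the cyano member and 6.2 kcal/mol for the formyl member; the formyl member's is the lower by 2.1 kcal/mol. With the change of level the cyano member's barrier moves by +2.9 kcal/mol and the formyl member's by +3.0 kcal/mol; taken as the formyl member's barrier less the cyano member's, the gap is -2.2 kcal/mol at B3LYP-D3(BJ)/def2-SVP and -2.1 kcal/mol at ωB97M-V/def2-TZVP, a move of 0.1 kcal/mol. Across 52 counted pairs of 65 reactions in this class, the sizes of the moves have these medians: 3.6 kcal/mol for a barrier, 0.2 kcal/mol for a gap; for eight of ten gaps the move is 0.4 kcal/mol or less; 33 of the pairs have a gap that is called at B3LYP-D3(BJ)/def2-SVP: at ωB97M-V/def2-TZVP the order is kept in 32 of these, turned round in none and too close to call in 1; the count takes in this pair too. Where a further pair of the class comes in, the gap at B3LYP-D3(BJ)/def2-SVP carries over to ωB97M-V/def2-TZVP as it is, within 0.4 kcal/mol in eight cases of ten; the barriers themselves move at least twice as far: 3.6 kcal/mol in the median against 0.2 kcal/mol; what is counted is what the change of level does to a pair's gap, not the error of either level. The gap of this pair moves by 0.1 kcal/mol, which lies within the 0.4 kcal/mol that covers eight cases of ten; the pair's order holds: the formyl member has the lower barrier at B3LYP-D3(BJ)/def2-SVP and at ωB97M-V/def2-TZVP.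

How often such an estimate holds was counted on some computed cases of the class; for further cases it may hold less often.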